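I begin with the drawing: `c1(c(c(c2occc2c1OC)N)O)[C@@]([NH2+:8]CCC)(OCC(F)(F)F)[O-:7].[nH:3]1[c:1](=[O:6])cccc1>>[NH:8]([C@]([OH:7])(c1c(O)c(N)c2c(cco2)c1OC)OCC(F)(F)F)CCC.[c:1]1([n:3]cccc1)[OH:6]`. The forecaster thought at once of the pyridone as a shuttle that would carry two protons in one event.

The step is a proton relay via 2-pyridone which converts a zwitterionic tetrahedral adduct into the neutral one.

I read the bonds. O7-H3 forms. H8-O6 forms. N8-H8 breaks. N3-H3 breaks. O6-C1 drops to a single bond. In the substrate, N8 bears the plus charge and O7 the minus charge. I commit to those facts and go on.

The forecaster reasoned that such a charge-separated substrate would be very unstable in the gas phase. It expected a strong driving force to keep the barrier down. The forecaster judged the alkoxide a strong base. It expected H3 to be strongly drawn toward O7. The forecaster pictured that transfer as the one running in front. It expected the O7-H3 bond at the saddle point to be nearly formed. That length should be only slightly above a normal hydroxyl bond.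

Then the other proton. The forecaster thought the ammonium a strong acid. It expected O6 to become much more basic as H3 left. The highest point should come as H8 leaves N8. The forecaster expected N8-H8 to be stretched but intact there. It reasoned that this transfer to anionic oxygen would be exothermic and would have an early transition state. The forecaster argued that the remaining cost would come mainly from tightening the ring and separating charge locally.

Now I want numbers.

A neural network potential named OrbMol v2 yielded both energies and geometries. Numbers mean gas-phase electronic energy, counted from the minimum at the start of the path; at the start of the path the molecules lie together as a single complex.

I settle the energy balance of the step. Here the computation shows a 2.3 kcal/mol reaction energy, from start to end of the path, with the products still together as one complex. At this level the step runs uphill from the starting complex, so the forecaster's guess of a strong driving force does not hold.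

How high is the saddle point? I find a 7.2 kcal/mol barrier. The blind guess of 3.0 kcal/mol for the barrier lies 4.2 kcal/mol under the calculated value. Only one starting arrangement and conformer of the partners was followed.

On to geometry. The reactant has N8-H8 measuring 1.04 Å at the start of the path and N3-H3 measuring 1.04 Å at the path's start.

I look at the pyridone. Its saddle point geometry has N3-H3 of length 1.48 Å in the transition structure and H8-O6 measuring 1.34 Å in the transition structure. In the product, the picture shows an H8-O6 separation of 1.01 Å at the product end of the path.

I need a scale for the bonds as well. Wiberg bond orders are those of GFN2-xTB. On the pyridone I read a bond order of 0.23 for N3-H3 at the saddle, a bond order of 0.31 for H8-O6 and a bond order of 1.32 for O6-C1. On the substrate I read a bond order of 0.63 for O7-H3 and a bond order of 0.57 for N8-H8.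

Now oxygen O7. The optimised transition state has O7-H3 measuring 1.07 Å in the transition state. The guess of 1.04 Å for O7-H3 is 0.03 Å shorter than the calculated value.

One atom remains, N8. In the computed structure I see N8-H8 measuring 1.17 Å at the transition state. The guess of 1.18 Å for N8-H8 is 0.01 Å longer than the calculated value. The potential imitates ωB97M-V/def2-TZVPD. The energy of the saddle point was lowered by three tenths of a kcal/mol, to match DFT on steps of this kind. Zero-point energy is not part of the electronic energies, and a hydrogen moves in this step. A hydrogen bond that is not drawn joins a hydroxyl hydrogen of the substrate to O7 at all three points. The drawing leaves out a hydrogen bond from a hydrogen on nitrogen of the substrate to a bridging oxygen of the substrate, present at the start and at the saddle point.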